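What has to be made and broken in `C/[N+:5]([CH2-:3])=[CH:7]\C#N.CC(=O)O[CH:6]=[CH2:4]>>CC(=O)O[C@@H:6]1[C@H:7](C#N)[N:5](C)[CH2:3][CH2:4]1`, and how far does its barrier depend on the kind of calculation?

Two bonds have to be made, C7-C6 and C3-C4, and C6-C4 and N5-C7 each drop to a single bond. As drawn, from left to right, this step is a 1,3-dipolar cycloaddition of an azomethine ylide to an alkene.

Take the partners in turn. The ylide is `C/[N+:5]([CH2-:3])=[CH:7]\C#N`, a chain of three heavy atoms, C3, N5 and C7, with a formal negative charge on C3 and a formal positive charge on N5. C3 is a methylene end with two hydrogens. N5 carries a methyl group and is joined by a double bond to C7. C7 bears one hydrogen and a cyano group.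

The alkene is `CC(=O)O[CH:6]=[CH2:4]`. Its terminal carbon, C4, bears two hydrogens. Its other carbon, C6, bears one hydrogen and the oxygen of an acetate group, and this oxygen links C6 to the carbonyl carbon of the ester.

The labels show how the ends pair up. C7, the ylide carbon with the cyano group, bonds to C6, the alkene carbon with the oxygen, and the methylene end C3 bonds to the methylene end C4.

What is new in `CC(=O)O[C@@H:6]1[C@H:7](C#N)[N:5](C)[CH2:3][CH2:4]1` is a ring of five atoms, N5, C3, C4, C6 and C7, and it carries no formal charge. N5 is a neutral ring nitrogen with its methyl group, C3 and C4 are ring methylene carbons, and C6 and C7 are neighbouring stereocentres, each with its hydrogen and its substituent.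

The transition state of this step has the endo shape.

On geometries from B3LYP-D3(BJ)/def2-SVP throughout: electronic energies in the gas phase, with barriers from the complex of the two partners. Counted from the separated molecules this step's barrier at M06-2X/def2-TZVP is 1.5 kcal/mol: the two first bind to a complex 7.1 kcal/mol below them, and it is from that complex that the climb to the saddle point starts; so the barriers here count from it. This step's barrier reads 8.6 kcal/mol at M06-2X/def2-TZVP and 8.4 kcal/mol at ωB97M-V/def2-TZVP, a move by -0.2 kcal/mol. Of its class 308 steps are computed alike: for them that move has a median of -0.3 kcal/mol, and eight of ten lie between -0.6 kcal/mol and +0.2 kcal/mol: this step lies inside that span. The class's median move, -0.3 kcal/mol, is small: what counts on a next step of this class computed alike is the allowance: the barrier at M06-2X/def2-TZVP with the median added came within 0.5 kcal/mol of the barrier at ωB97M-V/def2-TZVP in eight of ten or more of these steps. This step's own sum, 8.3 kcal/mol, misses its barrier at ωB97M-V/def2-TZVP by 0.1 kcal/mol: within the allowance; without the median added the miss is 0.2 kcal/mol; this step is one of the 308 steps counted.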